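`c1ccc([C:8]2=[C:1](C3CCC3)[C:6](=[O:2])[C:3](=[O:7])[O:9]2)cc1>>[O+:7]#[C-:3].c1ccc([C:8](=[O:9])[C:1](C2CCC2)=[C:6]=[O:2])cc1`

`Br[C:1]1=[C:8](c2ccccc2)[O:9][C:3](=[O:7])[C:6]1=[O:2]>>[O+:7]#[C-:3].Br[C:1]([C:8](c1ccccc1)=[O:9])=[C:6]=[O:2]`

The pair shown is made of two reactions of a single class: from left to right as drawn, a loss of carbon monoxide from a furan-2,3-dione to an alpha-oxoketene each time.

The single change between the two structures is the group on C1: a cyclobutyl group in the cyclobutyl member, a bromine atom in the bromo member. The left-hand side of each reaction holds one molecule, a five-membered ring of O9, C3, C6, C1 and C8, with O7 doubly bonded to C3, O2 doubly bonded to C6 and a phenyl group on C8. The right-hand side holds two molecules: carbon monoxide, built from C3 and O7, and an open chain in which C8 carries the phenyl group and O9, and C1 links C8 to the ketene unit ending in O2. For both members the same bonds change. O9-C3 and C3-C6 are lost, which removes the ring and leaves C3 bonded to O7 alone. No pair of atoms is bonded on the right-hand side that is unbonded on the left-hand side. Between atoms that stay bonded, O9-C8 rises to a double bond, C6-C1 rises to a double bond, and C1-C8 drops to a single bond, while C3-O7 is double on the left-hand side and triple on the right-hand side. The changed group stands on C1 on both sides. C1 is an end of C6-C1 and of C1-C8, and it stands next to C6, the atom that loses C3.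

What is compared throughout is the electronic reaction energy at B3LYP-D3(BJ)/def2-SVP; a difference of 1.0 kcal/mol or less is too close to call; above that, the lower reaction energy is the more negative or less positive one; reactants and products keep their gas-phase structures, and the solvent model is applied to these in a single-point calculation; a reaction energy is, for both members, the difference between the separate, relaxed molecules of the two sides, left-hand side subtracted from right-hand side.

In the gas phase the cyclobutyl member shows a reaction energy of 24.0 kcal/mol, the bromo member one of 26.4 kcal/mol; the two differ by 2.4 kcal/mol, with the cyclobutyl member the lower.

In a conductor-like polarizable continuum model of acetonitrile the reaction energy of the cyclobutyl member is 25.5 kcal/mol and that of the bromo member 27.3 kcal/mol; the cyclobutyl member's reaction energy is the lower of the two, by 1.8 kcal/mol.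

The bromo member's reaction energy less the cyclobutyl member's equals the energy of an exchange on paper, in which the bromo member's reaction runs forwards and the cyclobutyl member's backwards.

Putting the conductor-like model of acetonitrile in place of the gas phase shifts the cyclobutyl member's reaction energy by +1.5 kcal/mol and the bromo member's by +0.9 kcal/mol; that takes the difference from +2.4 kcal/mol to +1.8 kcal/mol: a change of 0.6 kcal/mol.

For 341 pairs from 235 reactions of the class, this change of medium shifts a reaction energy by 1.7 kcal/mol and the difference within a pair by 0.4 kcal/mol, median sizes; in eight pairs out of ten the difference changes by at most 1.0 kcal/mol; 196 pairs can be ranked in the gas phase, and in the conductor-like model of acetonitrile the ranking is unchanged in 185, reversed in 1 and lost, as too close, in 10; this pair is part of that count.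

For a pair of the class that was not counted, take the difference as it stands in the gas phase and use that value in the conductor-like model of acetonitrile: eight pairs out of ten stay within 1.0 kcal/mol; the lower member stays the lower in 185 of 196 pairs that can be ranked; one reaction energy alone shifts by 1.7 kcal/mol in the median, at least double the 0.4 kcal/mol of a difference; what is measured is the change of medium, not the error of the continuum model.

Held against that rule, this pair's difference changes by 0.6 kcal/mol, within the rule's 1.0 kcal/mol; and the cyclobutyl member keeps the lower reaction energy from the gas phase to the conductor-like model of acetonitrile.

How often such an estimate holds was counted on some computed cases of the class; for further cases it may hold less often.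

For steps of this kind the more reliable ωB97M-V/def2-TZVP puts the gas-phase reaction energy about 8 kcal/mol lower than B3LYP-D3(BJ)/def2-SVP does.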